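`FC(F)(F)OC[C:3]#[CH:4].Cl[B:7](Cl)[Cl:9]>>FC(F)(F)OC/[C:3](=[CH:4]/[B:7](Cl)Cl)[Cl:9]`

`FC(F)C[C:3]#[CH:4].Cl[B:7](Cl)[Cl:9]>>FC(F)C/[C:3](=[CH:4]/[B:7](Cl)Cl)[Cl:9]`

As drawn, from left to right, either reaction is a haloboration of an alkyne, boron and the halogen adding to one side over four centres.

One change separates the two structures: where the trifluoromethoxy member carries a trifluoromethoxy group, the difluoromethyl member carries a difluoromethyl group. Everything else in the drawings is shared. Each alkyne is terminal: C4 bears a hydrogen, and C3 is bonded to a methylene carbon. That methylene carbon holds the changed group. In the trifluoromethoxy member it is bonded to the oxygen of the group, and that oxygen to a carbon with three fluorines; in the difluoromethyl member it is bonded directly to a carbon with two fluorines and one hydrogen. The group stands on neither C3 nor C4, and on no atom that gains or loses a bond; one methylene carbon lies between it and C3. The partner in both is boron trichloride, with B7 bonded to three chlorines, of which Cl9 is the one that ends on C3. For both members, C4-B7 forms, C3-Cl9 forms and B7-Cl9 breaks, and C4-C3 drops from a triple to a double bond. Each product is an alkene: C4 keeps its hydrogen and carries boron with its two remaining chlorines, while C3 carries Cl9 and the methylene carbon with its group. As drawn, B7 and Cl9 stand on the same side of the double bond.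

The zero of both barriers is the separated molecules; at 1.0 kcal/mol or less a gap counts as too close to call; the energies at both levels rest on the geometries optimised at B3LYP-D3(BJ)/def2-SVP; the numbers compared are electronic energies in the gas phase. At B3LYP-D3(BJ)/def2-SVP, the trifluoromethoxy member has a barrier of 13.9 kcal/mol and the difluoromethyl member one of 9.8 kcal/mol; the difluoromethyl member's is the lower by 4.1 kcal/mol. For the trifluoromethoxy member the barrier at B3LYP-D3(BJ)/def2-TZVP is 17.5 kcal/mol, for the difluoromethyl member it is 14.0 kcal/mol; the gap is 3.5 kcal/mol, and the lower barrier is the difluoromethyl member's. The barriers move by +3.6 kcal/mol for the trifluoromethoxy member and by +4.2 kcal/mol for the difluoromethyl member between B3LYP-D3(BJ)/def2-SVP and B3LYP-D3(BJ)/def2-TZVP; the gap between the two, counted as the difluoromethyl member's barrier less the trifluoromethoxy member's, changes from -4.1 kcal/mol to -3.5 kcal/mol, by 0.6 kcal/mol. Taking the counted pairs of the class together, 35 pairs of 39 reactions, a barrier's move has a median size of 4.2 kcal/mol, a gap's move one of 0.6 kcal/mol, and eight of ten gaps move by no more than 1.2 kcal/mol; 30 of the pairs have a gap that is called at B3LYP-D3(BJ)/def2-SVP: at B3LYP-D3(BJ)/def2-TZVP the order is kept in 26 of these, turned round in none and too close to call in 4; the count takes in this pair too. With a further pair of the class in view, the gap at B3LYP-D3(BJ)/def2-TZVP is estimated as the gap at B3LYP-D3(BJ)/def2-SVP, plus or minus 1.2 kcal/mol in eight cases of ten; against a gap's 0.6 kcal/mol, a barrier's own median move is 4.2 kcal/mol: twice as much or more; how true either level is lies outside these numbers. For this pair the gap's move is 0.6 kcal/mol: within the 1.2 kcal/mol that covers eight cases of ten; the pair's order holds: the difluoromethyl member has the lower barrier at B3LYP-D3(BJ)/def2-SVP and at B3LYP-D3(BJ)/def2-TZVP.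

How often such an estimate holds was counted on some computed cases of the class; for further cases it may hold less often.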